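`CC[C:1](C)=[N+:8]=[N-:3].CC(=O)OCC[C:2]#[CH:9]`

Exam question: what does exchanging one group on the alkyne partner do to the addition of a diazo compound across the triple bond?

The bonds change in a ring of five atoms, C1, N8 and N3 from the diazo compound `CC[C:1](C)=[N+:8]=[N-:3]` and C2 and C9 from an alkyne, here `CC(=O)OCC[C:2]#[CH:9]` in the acetoxymethyl member and `FC(F)(F)OC[C:2]#[CH:9]` in the trifluoromethoxy member. C1 carries a methyl and an ethyl group, C9 is the terminal alkyne carbon with its hydrogen, and C2 is the inner alkyne carbon that bears the chain. As drawn for the acetoxymethyl member, `CC[C:1](C)=[N+:8]=[N-:3].CC(=O)OCC[C:2]#[CH:9]>>CC[C@@:1]1(C)[N:8]=[N:3][C:2](CCOC(C)=O)=[CH:9]1`, C1-C9 forms, N3-C2 forms, and C1-N8 drops to a single bond. The product ring `CC[C@:1]1(C)[CH:9]=[C:2](CCOC(C)=O)[N:3]=[N:8]1` holds one double bond between N8 and N3 and another between C2 and C9, and C1 ends up with four single bonds. The trifluoromethoxy member closes the same ring, in `CC[C@@]1(C)C=C(COC(F)(F)F)N=N1`.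

Both chains begin with a methylene on C2, and that methylene carries the varied group. In one member this is the trifluoromethoxy group, with its oxygen bound directly to the methylene. In the other it is the acetoxymethyl group, whose own methylene stands between the first methylene and the ester oxygen. The change sits further off, on the atom next to C2 and outside the ring of reacting atoms.

The open questions are these. How high is the barrier in each member? How far has each new bond come at the transition state? How evenly do the two bonds change, and where does each step end?

Unless something else is named, an energy here is an electronic energy at ωB97M-V/def2-TZVP on geometries from B3LYP-D3(BJ)/def2-SVP in the gas phase and a barrier is counted from the separated molecules. For the barrier itself, from the trifluoromethoxy member to the acetoxymethyl member the barrier in electronic energy above the separated molecules at ωB97M-V/def2-TZVP//B3LYP-D3(BJ)/def2-SVP in the gas phase goes up by 1.5 kcal/mol, from 8.2 kcal/mol to 9.7 kcal/mol.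

Now the transition states. The bond orders are of Wiberg's kind, in the IAO basis, at B3LYP-D3(BJ)/def2-SVP. Where on the path does the saddle point stand in each member? The transition state is early in both members.

The chain stands nearest to N3-C2, the new bond at C2, and the next bond to ask about is C1-C9, at the terminal carbon C9. The two members are about the same in the mean share of their change in bond order that the two forming bonds have made, the share of its change in bond order that C1-C9 has made and the share of its change in bond order that N3-C2 has made, all at the transition state.

How evenly do the two new bonds change in each member? The synchronicity at the transition state of the trifluoromethoxy member, 0.77, is smaller than that at the transition state of the acetoxymethyl member, 0.84.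

Where does each step end? The reaction energy in electronic energy between the separate, relaxed molecules of the two sides at ωB97M-V/def2-TZVP//B3LYP-D3(BJ)/def2-SVP in the gas phase for the acetoxymethyl member, -61.6 kcal/mol, is higher than that for the trifluoromethoxy member, -63.3 kcal/mol.

The two barriers return in a final comparison, where the barrier in electronic energy above the separated molecules at B3LYP-D3(BJ)/def2-SVP in the gas phase for the trifluoromethoxy member, 5.1 kcal/mol, and that for the acetoxymethyl member, 5.3 kcal/mol, are about the same.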